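The forecaster had the drawn structures, the bonds that change, the level, the medium and the question in front of it, and it had no number from the calculation. I start from the same place, with the drawing: `COC(=O)[N-:7][N+:5](C)=[CH2:8].O=C(C(F)(F)F)[CH:2]=[CH2:1]>>COC(=O)[N:7]1[N:5](C)[CH2:8][CH2:1][C@@H:2]1C(=O)C(F)(F)F`.

The step drawn here, read from left to right, is a 1,3-dipolar cycloaddition of an azomethine imine to an alkene.

Partner A is `[CH2:8]=[N+:5](C)[N-:7]C(=O)OC`, which bears N5, N7 and C8, and partner B is `[CH2:1]=[CH:2]C(=O)C(F)(F)F`, which bears C1 and C2. Reading the drawing, C8 is the methylene end of partner A, double-bonded to N5, which carries a methyl group and a formal positive charge. N7 is the other end of that chain, with the formal negative charge and a methoxycarbonyl group. In partner B, C1 is the terminal carbon of the alkene and C2 carries the trifluoroacetyl group. Two bonds form, C8-C1 and N7-C2. C8-N5 drops to a single bond, and C1-C2 drops to a single bond. The product is a five-membered ring with two adjacent nitrogens and a new stereocentre at the carbon bearing the trifluoroacetyl group.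

The forecaster reasoned that C1 would be the natural site for the carbon end of partner A. It expected N7 to close onto C2. The forecaster pictured a concerted path on which C8-C1 would run well ahead and N7-C2 would trail. The forecaster judged both partners to be reactive. It guessed a figure for the free-energy climb from the complex. It guessed a length for each forming bond, and it expected C8-C1 to be the shorter one. The forecaster concluded that the transition state would be central, since it expected substantial progress in the carbon-carbon bond.

Now to the calculation, which follows a path through an endo transition state, with the trifluoroacetyl carbonyl group s-cis to the reacting alkene. The saddle point has a single imaginary frequency of 317i cm-1. The first thing a chemist wants to see is how long the two new bonds are at that point. On the carbon side, the optimised structure has C8-C1 measuring 2.07 Å at the transition state. The forecast of 2.12 Å for C8-C1 came out 0.05 Å too long, which counts as a hit. On the nitrogen side, the same structure has N7-C2 measuring 2.56 Å. The forecast of 2.62 Å for N7-C2 came out 0.06 Å too long, which counts as a hit. For scale, the two bonds in the ring come to C8-C1 measuring 1.55 Å at the product end of the path and N7-C2 measuring 1.48 Å.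

Next comes the height of the climb. Energies are given in free energy (low modes after Grimme, 1 M) at ωB97M-V/def2-TZVP//B3LYP-D3(BJ)/def2-SVP in the gas phase and a barrier is counted from the complex of the two partners, unless something else is named. One set of structures, the saddle point and the minima on both sides as optimised at B3LYP-D3(BJ)/def2-SVP, gives a barrier in free energy (low modes after Grimme, 1 M) above the complex of the two partners in the gas phase of 8.5 kcal/mol at B3LYP-D3(BJ)/def2-SVP, 8.3 kcal/mol at B3LYP-D3(BJ)/6-31G(d), 6.1 kcal/mol at PBE0-D3(BJ)/def2-SVP, 6.7 kcal/mol at PBE0-D3(BJ)/def2-TZVP and 12.1 kcal/mol at ωB97M-V/def2-TZVP. The blind forecast of 13.0 kcal/mol for the barrier in free energy (low modes after Grimme, 1 M) above the complex of the two partners at ωB97M-V/def2-TZVP//B3LYP-D3(BJ)/def2-SVP in the gas phase came out 0.9 kcal/mol too high, which counts as a hit. Beyond the saddle point, the path reaches the ring with a reaction energy that comes to -30.1 kcal/mol between the minima at the two ends of the path, in free energy (low modes after Grimme, 1 M) at ωB97M-V/def2-TZVP//B3LYP-D3(BJ)/def2-SVP in the gas phase.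

What remains is the look of the saddle point itself, and the orbitals are a good way in. Here the calculation places the HOMO of partner A at -6.2 eV at B3LYP-D3(BJ)/def2-SVP and the LUMO of partner B at -2.7 eV at B3LYP-D3(BJ)/def2-SVP. The gap from the HOMO of partner A to the LUMO of partner B at B3LYP-D3(BJ)/def2-SVP, 3.5 eV, is smaller than the gap from the HOMO of partner B to the LUMO of partner A at B3LYP-D3(BJ)/def2-SVP, 6.5 eV. The next question is how charge moves once the two partners meet. Charges are IAO charges and bond orders are Wiberg bond orders in the IAO basis, at B3LYP-D3(BJ)/def2-SVP. Partner A has given up 0.18 e of charge at the transition state, and partner B has taken up 0.18 e of charge at the transition state. On N7 the path starts with a charge of -0.39 e on N7 at the reactant end of the path and arrives at a charge of -0.28 e on N7 at the transition state.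

How far have the bonds come? The two new ones stand at a bond order of 0.45 for C8-C1 and a bond order of 0.14 for N7-C2. The two bonds drawn double in the reactants stand at a bond order of 1.33 for C8-N5 and a bond order of 1.48 for C1-C2. C8-C1 has made 45% of its change in bond order, and N7-C2 has made 15% of its change in bond order. The two forming bonds have made 30% of their change in bond order on average. C8-C1 makes up 91% of the stretching of the two forming bonds in the imaginary mode. As for where the saddle point sits along the path, the blind forecast that the transition state would be central does not hold: this is an early transition state.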